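Student: If I swap the 4-chlorophenyl group on the azide for the 2-chlorophenyl group, what happens to the reaction with the alkene?

Tutor: Let us begin with what stays the same. Both reactions use the same partner, `CO/C=C/C#N`, and in both the azide chain hangs on a chlorinated phenyl ring. Here is the 2-chlorophenyl member as drawn, with labels on the reacting atoms: `Clc1ccccc1[N:3]=[N+:9]=[N-:4].CO/[CH:2]=[CH:6]/C#N>>CO[C@@H:2]1[N:3](c2ccccc2Cl)[N:9]=[N:4][C@H:6]1C#N`. Read the labels with care. N3 is the nitrogen that carries the phenyl ring, and it forms a new bond to C2, the carbon with the methoxy group. N4 is the end of the azide chain, and it forms a new bond to C6, the carbon with the cyano group. N9 stands between them. Two bonds form in this step, and a ring of five atoms closes.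

Now the one difference. In `[N-:4]=[N+:9]=[N:3]c1ccccc1Cl` the chlorine stands on the ring carbon next to the one that carries N3. In `[N-:4]=[N+:9]=[N:3]c1ccc(Cl)cc1` it stands on the ring carbon opposite that one. In neither azide does the chlorine sit on a reacting atom: it stays out on the phenyl ring that N3 carries. What does moving it do to the barrier, and what does it do to each new bond?

Take the energy question to begin with. Unless something else is named, barriers are counted from the separated molecules and given in electronic energy, in the gas phase, at ωB97M-V/def2-TZVP//B3LYP-D3(BJ)/def2-SVP. For this pair, from the 4-chlorophenyl member to the 2-chlorophenyl member the barrier in electronic energy above the separated molecules at ωB97M-V/def2-TZVP//B3LYP-D3(BJ)/def2-SVP in the gas phase goes down by 2.0 kcal/mol, from 21.7 kcal/mol to 19.7 kcal/mol.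

Now look at each transition state. The chlorine belongs to the group on N3, and the bond to ask about next is N3-C2. How long is it in each member? In the calculation, N3-C2 at the transition state of the 2-chlorophenyl member, 2.05 Å, is shorter than that bond at the transition state of the 4-chlorophenyl member, 2.09 Å.

The bond orders are of Wiberg's kind, in the IAO basis, at B3LYP-D3(BJ)/def2-SVP. Then there is N4-C6, the new bond at the other end of the azide chain: how long is it, and how far has each new bond changed its order? The two members are about the same in the N4-C6 distance, the share of its change in bond order that N3-C2 has made and the share of its change in bond order that N4-C6 has made, all at the transition state. Within a single transition state, the two new bonds can also be compared directly: N3-C2 at the transition state of the 2-chlorophenyl member, 2.05 Å, is shorter than N4-C6, 2.10 Å. The other member shows lengths of 2.09 Å for N3-C2 and 2.12 Å for N4-C6 at the transition state of the 4-chlorophenyl member.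

Where does each path end? The products are `CO[C@H]1[C@H](C#N)N=NN1c1ccccc1Cl` and `CO[C@@H]1[C@@H](C#N)N=NN1c1ccc(Cl)cc1`, each with its closed ring of five atoms. For these two, the reaction energy in electronic energy between the separate, relaxed molecules of the two sides at ωB97M-V/def2-TZVP//B3LYP-D3(BJ)/def2-SVP in the gas phase for the 4-chlorophenyl member, -23.2 kcal/mol, is higher than that for the 2-chlorophenyl member, -25.3 kcal/mol.

One more look at the pair of barriers, this time from the method that gave the geometries: the barrier in electronic energy above the separated molecules at B3LYP-D3(BJ)/def2-SVP in the gas phase for the 4-chlorophenyl member, 15.7 kcal/mol, and that for the 2-chlorophenyl member, 15.0 kcal/mol, are about the same.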